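Start with the two molecules and read what sits on the reacting atoms. In `CC[CH:7]=[C:9]=O` the carbon C7 carries an ethyl group and one hydrogen, and its neighbour C9 carries the oxygen. In `CC(C)(C)[CH:1]=[C:6]=O` the carbon C1 carries a tert-butyl group and one hydrogen, and its neighbour C6 carries the oxygen. So you meet the same motif twice: a carbon with an alkyl group, double-bonded to a carbon that is itself double-bonded to oxygen. Here is the step as drawn: `CC[CH:7]=[C:9]=O.CC(C)(C)[CH:1]=[C:6]=O>>CC[C@H:7]1[C:9](=O)[C@H:1](C(C)(C)C)[C:6]1=O`. The step drawn here, read from left to right, is a [2+2] cycloaddition of two ketenes to a cyclobutane-1,3-dione.

Which bonds must change? Read the ring of the product round: C7, C9, C1, C6, and then C7 again. C7-C6 forms and C9-C1 forms, so each new bond joins the alkyl-bearing carbon of one molecule to the oxygen-bearing carbon of the other. C7-C9 drops to a single bond, and C1-C6 drops to a single bond. In the ring as drawn, the two oxygen-bearing carbons stand opposite each other, and so do the two alkyl-bearing carbons.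

What would you forecast from these drawings alone? The forecaster reasoned that the terminal carbons C1 and C7 should be the nucleophiles and the central carbons C6 and C9 the electrophiles. It argued that the tert-butyl group should make C1 the stronger nucleophile. The forecaster thought that C1 would attack C9 on the ethyl-bearing ketene. It reasoned that C7 attacking C6 would have to drive into the carbon next to the tert-butyl group. It concluded that C9-C1 should change before C7-C6, and that the second bond should close only after the saddle point. The forecaster pictured a path in two stages with a central transition state. It reasoned that the tert-butyl group and the conjugation lost in both ketenes would cost energy. It guessed a figure for the barrier on top of that.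

Keep those ideas in mind, and now walk along the path itself, with your eye on the two new bonds. By bond order is meant the Wiberg bond order in the IAO basis, by charge the IAO charge. Barriers are counted from the complex of the two partners; unless something else is named they are given in electronic energy, in the gas phase, at B3LYP-D3(BJ)/def2-SVP.

Where do the four ring carbons stand at the opening point of our walk? At 1% of the stretch of the path in which the bonds change the electronic energy at B3LYP-D3(BJ)/def2-SVP in the gas phase is 9.9 kcal/mol above the complex of the two partners, with C7-C6 at 2.46 Å (bond order 0.10), C9-C1 at 3.04 Å (0.00).

Where along the way does the saddle point lie? The transition state comes at 34% of the stretch of the path in which the bonds change. For its place, the blind forecast that the transition state would be central holds: judged by how far the bond changes have come, the transition state is central.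

How high is that saddle point? The climb comes out as a barrier of 19.6 kcal/mol in electronic energy above the complex of the two partners at B3LYP-D3(BJ)/def2-SVP in the gas phase. Beside it stands a barrier of 22.0 kcal/mol in electronic energy above the complex of the two partners at ωB97M-V/def2-TZVP//B3LYP-D3(BJ)/def2-SVP in the gas phase. On the height, the blind forecast of 23.0 kcal/mol for the barrier in electronic energy above the complex of the two partners at B3LYP-D3(BJ)/def2-SVP in the gas phase was 3.4 kcal/mol too high.

Now you can ask the question about the sequence. Do the two new bonds change together, or one after the other? C7-C6 is half changed at 26% of the stretch of the path in which the bonds change, and C9-C1 is half changed at 57% of that stretch. Which of them has come further at the saddle point itself? At the transition state, C7-C6 is further along than C9-C1. The blind forecast that C9-C1 would change before C7-C6 along the path does not hold: along the path C9-C1 lags behind C7-C6.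

And the shape of the whole path? The forecast that the path would run in two stages does not hold: the path has a single stage.

Now take a point on the far side of the saddle point, and read the distances and the bond orders of the two new bonds once more. At 74% of the stretch of the path in which the bonds change the electronic energy at B3LYP-D3(BJ)/def2-SVP in the gas phase is 7.3 kcal/mol above the complex of the two partners, with C7-C6 at 1.55 Å (bond order 0.89), C9-C1 at 1.98 Å (0.64). At 74% of that stretch the path is not yet at its end: the energy there lies 33.7 kcal/mol above the minimum at the product end of the path. The calculation gives a -26.4 kcal/mol reaction energy in electronic energy between the minima at the two ends of the path at B3LYP-D3(BJ)/def2-SVP in the gas phase.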